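`Cc1ccc([N+:1]([BH-:5](C)C)=[CH2:7])cc1>>Cc1ccc([N:1]([B:5](C)C)[CH3:7])cc1`

`C[BH-:5](C)[N+:1](c1cccc(Cl)c1)=[CH2:7]>>C[B:5](C)[N:1](c1cccc(Cl)c1)[CH3:7]`

Each of the two reactions drawn here, read from left to right, is a hydride shift from boron to carbon in the Lewis adduct of a borane and an imine.

In both reactions the reacting core is the same: a boron, B5, carrying two methyl groups and one hydrogen, H5, is bonded to the nitrogen N1, and N1 is joined by a double bond to a methylene end, C7. As drawn, N1 carries a positive formal charge and B5 a negative one. In the 4-methylphenyl member and the 3-chlorophenyl member alike, H5-C7 forms, B5-H5 breaks, and C7-N1 drops to a single bond. The one group that differs is the aryl ring on N1, an atom bonded to both B5 and C7. In the 4-methylphenyl member, that ring has a methyl group on the ring carbon para to N1. In the 3-chlorophenyl member, it has a chlorine on a ring carbon meta to N1. Neither substituent stands on an atom that gains or loses a bond, nor next to one. Each product is a neutral molecule in which N1 bears its aryl ring, a dimethylboryl group and a methyl group made up of C7 and the former H5.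

The energies at both levels rest on the geometries optimised at B3LYP-D3(BJ)/def2-SVP; which barrier is the lower is said only for gaps over 1.0 kcal/mol; the two barriers have one kind of zero: the reactant at its lowest located minimum; electronic energy and the gas phase hold for every barrier here.

At B3LYP-D3(BJ)/def2-SVP, the 4-methylphenyl member has a barrier of 25.6 kcal/mol and the 3-chlorophenyl member one of 24.6 kcal/mol: 1.0 kcal/mol apart, and so too close to call.

At B3LYP-D3(BJ)/def2-TZVP the calculation gives 26.0 kcal/mol for the 4-methylphenyl member and 24.9 kcal/mol for the 3-chlorophenyl member: the two lie 1.1 kcal/mol apart, and the 3-chlorophenyl member has the lower barrier.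

Going from B3LYP-D3(BJ)/def2-SVP to B3LYP-D3(BJ)/def2-TZVP, the barrier of the 4-methylphenyl member moves by +0.4 kcal/mol, that of the 3-chlorophenyl member by +0.3 kcal/mol; the gap between the two, counted as the 3-chlorophenyl member's barrier less the 4-methylphenyl member's, changes from -1.0 kcal/mol to -1.1 kcal/mol, by 0.1 kcal/mol.

Among 115 counted pairs that 80 reactions of the class form, a gap moves by 0.3 kcal/mol in the median where a barrier moves by 0.3 kcal/mol (sizes alone), and by 0.6 kcal/mol or less in eight pairs of ten; the order that is called at B3LYP-D3(BJ)/def2-SVP, in 75 pairs, stands at B3LYP-D3(BJ)/def2-TZVP in 72, is turned round in none and is too close to call in 3; this pair is among those counted.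

Where a further pair of the class comes in, the gap at B3LYP-D3(BJ)/def2-SVP carries over to B3LYP-D3(BJ)/def2-TZVP as it is, within 0.6 kcal/mol in eight cases of ten; a single barrier moves no further here than a gap: 0.3 kcal/mol in the median against 0.3 kcal/mol; the 0.6 kcal/mol comes from the spread of the gaps' moves and holds nothing of the error of either level.

The gap of this pair moves by 0.1 kcal/mol, which lies within the 0.6 kcal/mol of eight in ten; too close to call at B3LYP-D3(BJ)/def2-SVP, the pair's order is called at B3LYP-D3(BJ)/def2-TZVP: the 3-chlorophenyl member has the lower barrier.

How often such an estimate holds was counted on some computed cases of the class; for further cases it may hold less often.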